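The azide `CC(C)[N:3]=[N+:7]=[N-:2]` carries an isopropyl group on N3. N7 stands in the middle of the nitrogen chain, and N2 is the terminal nitrogen and bears no group. The alkene `C[C:6]1=[CH:9]C1` is a three-membered ring whose double bond joins C6 and C9. C6 bears a methyl group, C9 bears a hydrogen, and the third ring atom is a methylene carbon.

Two ends of the azide meet two ends of the double bond, and they can pair in two ways. The methyl-bearing carbon at substituted nitrogen path forms N3-C6 and N2-C9 and ends at `CC(C)[N:3]1[N:7]=[N:2][C@@H:9]2C[C@@:6]21C`. The methyl-bearing carbon at terminal nitrogen path forms N3-C9 and N2-C6 and ends at `CC(C)[N:3]1[N:7]=[N:2][C@@:6]2(C)C[C@@H:9]12`. Each path forms two bonds, and in each C6-C9 and N3-N7 drop to single bonds. Both products have a five-membered ring of three nitrogens and two carbons, fused to the three-membered ring. In both, C6 keeps its methyl group and C9 keeps its hydrogen. The products differ in the neighbour of each carbon: C6 sits on the isopropyl-bearing N3 in one and on N2 in the other.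

Which pairing should have the lower barrier can be asked of the structures alone. The forecaster reasoned that the double bond of the small ring would give electrons to the azide. It mistakenly expected the accepting orbital of the azide to be concentrated on N3, whereas in an azide that orbital is larger on the terminal nitrogen, N2. The forecaster thought that the methyl group would place the larger lobe of the occupied orbital on C9, and, from its mistaken picture of the azide, that matching the large lobes would pair N3 with C9. Any positive charge appearing on C6 should be stabilised by its methyl group. The forecaster argued that the methyl group on C6 would get in the way of the isopropyl group if C6 approached N3. The forecaster expected that the methyl-bearing carbon at terminal nitrogen path would have the lower barrier.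

The level is ωB97M-V/def2-TZVP//B3LYP-D3(BJ)/def2-SVP in the gas phase and the energies are given in electronic energy, unless something else is named; a barrier is counted from the separated molecules. The blind forecast that the methyl-bearing carbon at terminal nitrogen path would have the lower barrier does not hold: the barrier in electronic energy above the separated molecules at ωB97M-V/def2-TZVP//B3LYP-D3(BJ)/def2-SVP in the gas phase on the methyl-bearing carbon at substituted nitrogen path, 15.2 kcal/mol, and that on the methyl-bearing carbon at terminal nitrogen path, 15.5 kcal/mol, are about the same.

Read as a gap between the two saddle points, the barrier in electronic energy above the separated molecules at ωB97M-V/def2-TZVP//B3LYP-D3(BJ)/def2-SVP in the gas phase of the methyl-bearing carbon at terminal nitrogen path and that of the methyl-bearing carbon at substituted nitrogen path lie 0.3 kcal/mol apart, which counts as about the same. The methyl-bearing carbon at substituted nitrogen path and the methyl-bearing carbon at terminal nitrogen path lie too close to name a winner.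

What do the two saddle points look like? At each of them the reacting atoms form a ring of five atoms: N3, N7, N2, C9 and C6. The question is then how the two forming bonds stand within that ring. The bond orders are of Wiberg's kind, in the IAO basis, at B3LYP-D3(BJ)/def2-SVP. The optimised structure of the one pairing shows N3-C6 at 2.24 Å and N2-C9 at 2.24 Å at the transition state of the methyl-bearing carbon at substituted nitrogen path. At the transition state of the methyl-bearing carbon at substituted nitrogen path, N2-C9 and N3-C6 are about equally far along. The rival pairing has its own saddle point, with N3-C9 at 2.23 Å and N2-C6 at 2.26 Å at the transition state of the methyl-bearing carbon at terminal nitrogen path. There too, N3-C9 and N2-C6 are about equally far along at the transition state of the methyl-bearing carbon at terminal nitrogen path.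

Placing each saddle point between the separated molecules and the product is the next step: the transition state is early in both paths. Set against each other on the same measure of bond change, the two paths are about the same in the mean share of their change in bond order that the two forming bonds have made and the synchronicity, all at the transition state.

Beyond the saddle points, the two products differ in the place of the methyl group, and the reaction energy in electronic energy between the separate, relaxed molecules of the two sides at ωB97M-V/def2-TZVP//B3LYP-D3(BJ)/def2-SVP in the gas phase on the methyl-bearing carbon at substituted nitrogen path, -54.1 kcal/mol, and that on the methyl-bearing carbon at terminal nitrogen path, -54.4 kcal/mol, are about the same.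

A second pair of barriers comes from the geometry optimisations themselves, and the barrier in electronic energy above the separated molecules at B3LYP-D3(BJ)/def2-SVP in the gas phase on the methyl-bearing carbon at substituted nitrogen path, 9.5 kcal/mol, and that on the methyl-bearing carbon at terminal nitrogen path, 9.9 kcal/mol, are about the same.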